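`O=[C:9]=[C:8](Cl)Cl.CC(C)([N+](=O)[O-])[C:5]#[CH:4]`

Two bonds have to be made, C8-C4 and C9-C5, and none is drawn as breaking: `O=[C:9]=[C:8](Cl)Cl.CC(C)([N+](=O)[O-])[C:5]#[CH:4]>>CC(C)([N+](=O)[O-])[C:5]1=[CH:4][C:8](Cl)(Cl)[C:9]1=O`. Reading the labels on the left side: C9 carries the oxygen and C8 carries both chlorines. In the alkyne, C4 is the terminal carbon with its hydrogen, and C5 is bonded to the carbon that holds the two methyl groups and the nitro group. On the right side C8-C9 drops to a single bond, and C5-C4 is drawn as a double bond where the alkyne had a triple bond. The product has a four-membered ring of C5, C4, C8 and C9, with the oxygen on C9 and the two chlorines on C8.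

The step drawn here, read from left to right, is a [2+2] cycloaddition of a ketene with an alkyne to a cyclobutenone.

Note for later: the saddle point and the minima on both sides were optimised at B3LYP-D3(BJ)/def2-SVP, and every other level here is a single point on those geometries. What I want to pin down for this one saddle point: how high is the barrier at each level? What reaction energy does each level give? And how far does each barrier stand from the value at the geometry's own level?

Energies are given in electronic energy at B3LYP-D3(BJ)/def2-SVP in the gas phase and a barrier is counted from the separated molecules, unless something else is named.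

The reference for everything that follows is a barrier that comes to 11.1 kcal/mol above the separated molecules, in electronic energy at B3LYP-D3(BJ)/def2-SVP in the gas phase. I keep one fixed order of levels in these notes, one functional after another, and within a shared functional one basis set after the other. The first single point returns a barrier that comes to 19.9 kcal/mol above the separated molecules, in electronic energy at B3LYP/def2-SVP//B3LYP-D3(BJ)/def2-SVP in the gas phase. The next entry is a barrier that comes to 11.7 kcal/mol above the separated molecules, in electronic energy at PBE0-D3(BJ)/def2-TZVP//B3LYP-D3(BJ)/def2-SVP in the gas phase. Then comes a pair with one functional and two basis sets. Its first member gives a barrier that comes to 14.5 kcal/mol above the separated molecules, in electronic energy at M06-2X/6-31G(d)//B3LYP-D3(BJ)/def2-SVP in the gas phase. Its second member gives a barrier that comes to 15.9 kcal/mol above the separated molecules, in electronic energy at M06-2X/6-311+G(d,p)//B3LYP-D3(BJ)/def2-SVP in the gas phase. The list closes with a barrier that comes to 16.8 kcal/mol above the separated molecules, in electronic energy at ωB97X-D/6-311+G(d,p)//B3LYP-D3(BJ)/def2-SVP in the gas phase.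

Now the product side of the step, the ring `CC(C)(C1=CC(Cl)(Cl)C1=O)[N+](=O)[O-]` set against `O=C=C(Cl)Cl` and `C#CC(C)(C)[N+](=O)[O-]`. The reference entry here is a reaction energy that comes to -60.0 kcal/mol between the separate, relaxed molecules of the two sides, in electronic energy at B3LYP-D3(BJ)/def2-SVP in the gas phase. In the fixed order, the first single point yields a reaction energy that comes to -53.1 kcal/mol between the separate, relaxed molecules of the two sides, in electronic energy at B3LYP/def2-SVP//B3LYP-D3(BJ)/def2-SVP in the gas phase. Next stands a reaction energy that comes to -62.6 kcal/mol between the separate, relaxed molecules of the two sides, in electronic energy at PBE0-D3(BJ)/def2-TZVP//B3LYP-D3(BJ)/def2-SVP in the gas phase. The pair contributes a reaction energy that comes to -62.1 kcal/mol between the separate, relaxed molecules of the two sides, in electronic energy at M06-2X/6-31G(d)//B3LYP-D3(BJ)/def2-SVP in the gas phase, and then a reaction energy that comes to -57.7 kcal/mol between the separate, relaxed molecules of the two sides, in electronic energy at M06-2X/6-311+G(d,p)//B3LYP-D3(BJ)/def2-SVP in the gas phase. The closing entry is a reaction energy that comes to -61.0 kcal/mol between the separate, relaxed molecules of the two sides, in electronic energy at ωB97X-D/6-311+G(d,p)//B3LYP-D3(BJ)/def2-SVP in the gas phase.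

Back to the saddle point, for the last question: each barrier set against the reference, level by level, in the order used so far.

Going from B3LYP-D3(BJ)/def2-SVP to B3LYP/def2-SVP//B3LYP-D3(BJ)/def2-SVP, in electronic energy in the gas phase, raises the barrier, counted from the separated molecules, by 8.8 kcal/mol. For the second entry, going from B3LYP-D3(BJ)/def2-SVP to PBE0-D3(BJ)/def2-TZVP//B3LYP-D3(BJ)/def2-SVP, in electronic energy in the gas phase, moves the barrier, counted from the separated molecules, by 0.6 kcal/mol: the two values count as about the same. Turning to the pair, going from B3LYP-D3(BJ)/def2-SVP to M06-2X/6-31G(d)//B3LYP-D3(BJ)/def2-SVP, in electronic energy in the gas phase, raises the barrier, counted from the separated molecules, by 3.4 kcal/mol. Its second member comes next: going from B3LYP-D3(BJ)/def2-SVP to M06-2X/6-311+G(d,p)//B3LYP-D3(BJ)/def2-SVP, in electronic energy in the gas phase, raises the barrier, counted from the separated molecules, by 4.8 kcal/mol. Closing the list, going from B3LYP-D3(BJ)/def2-SVP to ωB97X-D/6-311+G(d,p)//B3LYP-D3(BJ)/def2-SVP, in electronic energy in the gas phase, raises the barrier, counted from the separated molecules, by 5.7 kcal/mol.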